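The bonds to be made and broken stand in `COC[NH2+:8][BH3-:5].C/[CH:7]=[N:2]/C>>COC[NH:8][BH2:5].C[CH2:7][NH:2]C`: H8-N2 and H5-C7 form, H8-N8 and B5-H5 break. The step drawn here, read from left to right, is a transfer of two hydrogens from an amine borane to an imine. The amine borane `[BH3-:5][NH2+:8]COC` carries a formal positive charge on N8 and a formal negative charge on B5. N8 bears H8, one other hydrogen and a methoxymethyl group; B5 bears H5 and two other hydrogens. The imine `C/[CH:7]=[N:2]/C` has a double bond between C7 and N2, with a methyl group and a hydrogen on C7 and a methyl group on N2. C7-N2 drops to a single bond. The product `C[CH2:7][NH:2]C` is a secondary amine with two hydrogens on C7 and one on N2. The other product, `[BH2:5][NH:8]COC`, carries no formal charges, with one hydrogen on N8 and two on B5. The geometries come from B3LYP-D3(BJ)/def2-SVP; the barriers, electronic energies in the gas phase, count from the separated molecules. This step's barrier is 6.6 kcal/mol at B3LYP-D3(BJ)/def2-SVP and 11.3 kcal/mol at B3LYP-D3(BJ)/def2-TZVP: it moves by +4.7 kcal/mol. In its class, 73 steps computed alike, the same change comes to +4.5 kcal/mol in the median and to between +4.1 kcal/mol and +6.0 kcal/mol in eight of ten: this step lies inside that span. With the median of the class added, the barrier at B3LYP-D3(BJ)/def2-SVP met the one at B3LYP-D3(BJ)/def2-TZVP within 1.5 kcal/mol in eight of ten or more of the counted steps; the same sum and allowance serve for a next step computed alike. Two distances for this step: 4.7 kcal/mol between its barriers at B3LYP-D3(BJ)/def2-SVP and at B3LYP-D3(BJ)/def2-TZVP as they stand, 0.2 kcal/mol once the median is added (11.1 kcal/mol): the latter is within the allowance. This step belongs to the 73 steps counted.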